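The forecaster could see the drawn structures and the bonds that change, and it could see no number from the calculation. The step as drawn is `Fc1cc(ccc1F)S(=O)(=O)N(/N=C/c1c2n[c:8](ccn2nc1)[Cl:4])C.[O-:7][c:5]1ccccc1>>N(/N(S(=O)(c1cc(c(cc1)F)F)=O)C)=C\c1cnn2c1n[c:8](cc2)[O:7][c:5]1ccccc1.[Cl-:4]`. The step is an attack by an anion on an aromatic carbon that bears a halogen. The substrate carries chlorine Cl4 on C8, in the six-membered ring of a fused pair of rings, and the phenoxide carries its negative charge on O7. The five-membered ring bears a side chain that ends in a sulfonyl group with a difluorophenyl ring. In the product O7 is bonded to C8, and Cl4 has left as chloride. Two bonds change as drawn: C8-O7 forms and C8-Cl4 breaks.

The forecaster reasoned that negative charge could flow onto the ring nitrogen next to C8. It reasoned that the side chain would give that charge more room, and it thought the ring a good acceptor. The forecaster judged phenoxide a moderately strong nucleophile, so the oxygen should sit close to C8 in the transition structure. It thought chloride a good leaving group. The forecaster argued that the ring could hold the charge, so the chlorine should be stretched at the top and need not be far gone. The forecaster expected part of the attraction between the two partners to be lost on the climb, and it reasoned that disturbing the ring would cost energy as well. The forecaster judged that spreading the charge should pay back part of this cost, and it concluded with one figure for the barrier.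

Now the calculation. Both energies and geometries were taken from OrbMol v2 (a neural network potential). For this step, barriers count from the complex of both partners, as gas-phase electronic energy, if nothing else is said.

How high is the step? The computation returns a barrier of 4.5 kcal/mol. The blind guess of 11.0 kcal/mol for the barrier lay 6.5 kcal/mol too high. For the step as a whole there is a -21.5 kcal/mol reaction energy, between the two end minima, the products staying together as one complex. The barrier belongs to one starting conformer.

Next, the look of the saddle point. Wiberg bond orders and charges stem from GFN2-xTB. Between the two partners, the substrate has taken up charge at the saddle point, and the phenoxide has given up charge at the saddle point. Around the reacting atoms the computed structure carries a C8-O7 bond order of 0.41 at the saddle point, a C8-Cl4 bond order of 0.92 and a C5-O7 bond order of 1.22.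

Then the distances, oxygen side included. The product has a C8-O7 separation of 1.35 Å at the product end of the path. The saddle point has C8-O7 measuring 1.89 Å at the saddle. The forecast of 1.85 Å for C8-O7 ended up 0.04 Å too short.

On the chlorine side, the reactant has a C8-Cl4 distance of 1.74 Å at the reactant end, and the computed saddle point shows C8-Cl4 at 1.77 Å in the transition structure. The guess of 2.10 Å for C8-Cl4 came out 0.33 Å too long. The potential mimics ωB97M-V with def2-TZVPD. One shift fitted to DFT on similar steps lowered the energy of the saddle point by three tenths of a kcal/mol.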